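`O=[C:7]=[CH:9]F.FC(F)(F)[CH:2]=[O:4]>>O=[C:7]1[C@@H:9](F)[C@@H:2](C(F)(F)F)[O:4]1`

`O=[C:7]=[CH:9]Br.FC(F)(F)[CH:2]=[O:4]>>O=[C:7]1[C@H:9](Br)[C@H:2](C(F)(F)F)[O:4]1`

Read from left to right, both reactions drawn here are of one class: each is a [2+2] cycloaddition of a ketene with a carbonyl compound to a beta-lactone.

The fluoro member and the bromo member share one partner, `[O:4]=[CH:2]C(F)(F)F`, an aldehyde whose carbonyl carbon C2 is double-bonded to O4 and bears a hydrogen and a trifluoromethyl group. The other partner is a ketene: `O=[C:7]=[CH:9]F` in the fluoro member and `O=[C:7]=[CH:9]Br` in the bromo member. In each ketene, C7 is the central carbon, double-bonded to its own oxygen and to C9, and C9 bears one hydrogen and a halogen. The same two bonds form in each member: C9-C2 and C7-O4. C9-C7 drops to a single bond, and C2-O4 drops to a single bond. C7 keeps its own oxygen as a carbonyl group. The one group that is changed is the halogen on C9: fluorine in the fluoro member, bromine in the bromo member. It sits directly on a reacting atom, the ketene carbon that gains the new bond to C2. The products are `O=[C:7]1[O:4][C@H:2](C(F)(F)F)[C@@H:9]1F` from the fluoro member and `O=[C:7]1[O:4][C@@H:2](C(F)(F)F)[C@H:9]1Br` from the bromo member. Each holds a four-membered ring of three carbons and one oxygen. The ring runs from C7 through C9, C2 and O4 back to C7, with the halogen on C9 and the trifluoromethyl group on C2.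

Two barriers that lie 1.0 kcal/mol or less apart count as too close to call; the barriers are told at B3LYP-D3(BJ)/def2-SVP, in the gas phase, all of them; both kinds of energy rest on the geometries computed at B3LYP-D3(BJ)/def2-SVP, and the harmonic frequencies are computed there too; both members' barriers are counted from the separated molecules; the zero-point-corrected energy is the electronic energy plus the zero-point energy of the harmonic vibrations.

In electronic energy the calculation gives 8.1 kcal/mol for the fluoro member and 13.4 kcal/mol for the bromo member: the fluoro member has the lower one, by 5.3 kcal/mol.

The barriers in the zero-point-corrected energy are 9.5 kcal/mol for the fluoro member and 14.6 kcal/mol for the bromo member, a gap of 5.1 kcal/mol with the fluoro member as the lower.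

From electronic energy to the zero-point-corrected energy the fluoro member's barrier moves by +1.4 kcal/mol and the bromo member's by +1.2 kcal/mol: the gap (the bromo member's barrier less the fluoro member's) goes from +5.3 kcal/mol to +5.1 kcal/mol and so moves by 0.2 kcal/mol.

Taking the counted pairs of the class together, 461 pairs of 357 reactions, a single barrier moves by a median of 1.6 kcal/mol, the gap of a pair by a median of 0.1 kcal/mol, signs left aside; eight of ten gaps keep within 0.3 kcal/mol; counted over the 338 pairs whose gap is called in electronic energy: the same order in the zero-point-corrected energy in 333, the other order in none, too close to call in 5; this pair is among those counted.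

For a further pair of this class, the gap in electronic energy carries over to the zero-point-corrected energy as it is, within 0.3 kcal/mol in eight cases of ten; a single barrier is another matter: its median move, 1.6 kcal/mol, is at least twice the gap's, 0.1 kcal/mol; none of these numbers says how accurate the harmonic treatment is.

This pair's gap moves by 0.2 kcal/mol, within the 0.3 kcal/mol that eight of ten keep; and the order stands: the lower barrier is the fluoro member's in electronic energy and in the zero-point-corrected energy.

How often such an estimate holds was counted on some computed cases of the class; for further cases it may hold less often.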